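Let us start with what is on the board. The ring is `O=c1o[cH:2][c:5](-c2ccccc2)[cH:3][cH:6]1`: C2 sits beside the ring oxygen, C6 sits beside the carbon of the carbonyl group, and C5, bonded to C2, carries the phenyl group. Facing it we draw `FC(F)[C:7]#[CH:4]`, with the difluoromethyl group on C7 and a hydrogen on C4. In the other member, `[CH:4]#[CH:7]`, hydrogen takes the place of that group, and that is the one change. The reaction as drawn is `O=c1o[cH:2][c:5](-c2ccccc2)[cH:3][cH:6]1.FC(F)[C:7]#[CH:4]>>O=C1O[C@@H:2]2[C:5](c3ccccc3)=[CH:3][C@H:6]1[CH:4]=[C:7]2C(F)F`. Two new bonds close: C6-C4 and C2-C7. The ring oxygen and the carbonyl carbon stay behind as a bridge between C2 and C6, and C3-C5 rises to a double bond, while C2-C5 and C3-C6 drop to single bonds and C4-C7 drops from a triple to a double bond. The changed group sits on C7, an atom that gains a bond.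

The forecaster argued that the unsubstituted alkyne would be a poor partner with a high-lying empty orbital. The forecaster reasoned that the difluoromethyl group would withdraw electron density and pull that orbital down. It expected the polarized triple bond to interact more strongly with the oxygen-activated end of the diene. A cost was expected where the group on C7 nears the phenyl group on C5. The forecaster judged that this cost would trim the activation but leave it standing. The forecaster concluded that the difluoromethyl member would have the lower barrier, and it guessed a figure for the gap.

What follows is electronic energy at ωB97M-V/def2-TZVP on geometries from B3LYP-D3(BJ)/def2-SVP in the gas phase wherever nothing else is named, with each barrier counted from the separated molecules. The blind forecast that the difluoromethyl member would have the lower barrier holds: the barrier in electronic energy above the separated molecules at ωB97M-V/def2-TZVP//B3LYP-D3(BJ)/def2-SVP in the gas phase for the hydrogen member, 21.4 kcal/mol, is higher than that for the difluoromethyl member, 18.4 kcal/mol. Now the gap. The blind forecast of 2.5 kcal/mol for the gap by which the difluoromethyl member would lie below the other, both barriers taken in electronic energy above the separated molecules at ωB97M-V/def2-TZVP//B3LYP-D3(BJ)/def2-SVP in the gas phase, came out 0.5 kcal/mol too small, which counts as a hit. In the calculation, the barrier in electronic energy above the separated molecules at ωB97M-V/def2-TZVP//B3LYP-D3(BJ)/def2-SVP in the gas phase of the difluoromethyl member lies 3.0 kcal/mol below that of the hydrogen member.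

Now the transition states. By bond order is meant the Wiberg bond order in the IAO basis, at B3LYP-D3(BJ)/def2-SVP. The bond to ask about is C2-C7, on the atom that carries the group. C6-C4 is its partner. At the transition state of the difluoromethyl member, C2-C7 and C6-C4 are about equally far along. Set side by side, the two members are about the same in the mean share of their change in bond order that the two forming bonds have made, the share of its change in bond order that C6-C4 has made and the share of its change in bond order that C2-C7 has made, all at the transition state. The transition state is early in both members. How evenly do the two bonds change? The synchronicity at the transition state of the hydrogen member, 0.89, is smaller than that at the transition state of the difluoromethyl member, 0.95. Where does the step end? The reaction energy in electronic energy between the separate, relaxed molecules of the two sides at ωB97M-V/def2-TZVP//B3LYP-D3(BJ)/def2-SVP in the gas phase for the hydrogen member, -41.7 kcal/mol, is higher than that for the difluoromethyl member, -46.5 kcal/mol. One more pair of barriers goes on the board: the barrier in electronic energy above the separated molecules at B3LYP-D3(BJ)/def2-SVP in the gas phase for the difluoromethyl member, 13.9 kcal/mol, is lower than that for the hydrogen member, 17.6 kcal/mol.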